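Start with the rings. `C[c:5]1on[c:7]([CH3:1])[c:3]1-[c:4]1[cH:2]ccc([c:6]1F)COc1cc(c(cc1)CCC(=O)O)F`, case A, has an isoxazole ring joined by a single bond from its carbon C3 to C4 of a benzene ring, and from that benzene ring a methylene ether link runs out to a second benzene ring bearing a fluorine and a propanoic acid chain. `c1cc[cH:17][c:9]([c:14]1[F:12])-[n:10]1[c:11](cc([c:16]1[CH3:13])CNC1CCCCC1)[CH3:18]`, case B, has a pyrrole ring joined by a single bond from its nitrogen N10 to C9 of a fluorobenzene ring, and the pyrrole also bears a cyclohexylaminomethyl arm. Each shows a biaryl-type turn through the plane. What is alike at the moving part: a single bond between ring atoms, with a benzene ring on one side and a nitrogen-containing ring on the other. What differs there: the isoxazole end of the bond is a carbon, the pyrrole end is the ring nitrogen itself, and the isoxazole ring also holds an oxygen. Both geometries and energies rest on OrbMol v2, a neural network potential.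

Case A first. Around C3-C4 of case A, C6 bears a fluorine, C2 bears a hydrogen, C7 bears a methyl group and C5 bears a methyl group. In the isoxazole the oxygen sits beside C5 and the ring nitrogen beside C7. Pairing them off: at the top C7 of case A faces C2 and C5 faces C6. At the top the twist about C3-C4 of case A comes to 0°; it is about 50° at the outset and about 50° at the finish. At the top, where C7 of case A meets C2, H1···H2 is down to 2.07 Å. Gas-phase electronic energy is meant, measured from the first minimum. The passage goes through a saddle point 6.6 kcal/mol above the start for case A. Each barrier comes from one starting conformer only. The end of case A lies at 0.1 kcal/mol against the start, which counts as level.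

On to case B. Next to the axis of case B, C14 bears a fluorine, C17 bears a hydrogen, C11 bears a methyl group and C16 bears a methyl group. In the drawing C11 and C16 are both bonded to N10, and C14 and C17 are both bonded to C9. At the top C11 of case B faces C17 and C16 faces C14. The twist of one ring against the other of case B moves from about 70° through 7° at the top to about 70°. The torsion angle C11-N10-C9-C14 of case B is 176° at the top. Where C11 of case B passes C17, H18···H17 closes to 1.85 Å at the top. Where C16 of case B passes C14, the nearest approach is H13···F12 at 2.22 Å. N10-C9 of case B goes from 1.42 Å at the outset to 1.44 Å at the top and to 1.41 Å at the finish. The angle N10-C9-C14 of case B reads 127° at the top, against 120° at the outset and 121° at the finish. The path then makes a climb of 23.2 kcal/mol to the saddle point for case B. The end minus the start of case B is 0.3 kcal/mol, too little to call one the lower.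

The potential was trained to match ωB97M-V in def2-TZVPD. Every energy here, for case A and case B alike, sits on that footing. Each molecule has a single located saddle point here, and more may exist. Each path is a single passage of the rings past each other, from a start to an end drawn alike. The molecules differ in more than the groups beside the axis. Case A carries the ether link and the acid chain, and case B carries the cyclohexylaminomethyl arm. Now the climbs side by side. Case B has the higher barrier, 16.6 kcal/mol above that of case A.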